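`FC(F)(c1ccc(-n2c(C)nc3ccc[n:8]c3c2=O)cc1)F.[CH3:1][Br:5]`

How high is the barrier for N8 of the substrate to bond to C1 of the bromomethane and expel Br5 as bromide?

The reaction as drawn is `FC(F)(c1ccc(-n2c(C)nc3ccc[n:8]c3c2=O)cc1)F.[CH3:1][Br:5]>>[CH3:1][n+:8]1c2c(ccc1)nc(n(-c1ccc(C(F)(F)F)cc1)c2=O)C.[Br-:5]`.

The substrate is a fused system of two six-membered rings. N8 is a ring atom of the pyridine-type ring. Its two neighbours are a ring carbon bearing hydrogen and a fusion carbon, and that fusion carbon is bonded to the carbonyl carbon of the other ring. That other ring has a methyl group on the carbon between its two nitrogens, and one of these nitrogens bears a phenyl ring with a trifluoromethyl group in the para position. In the reactant N8 carries no substituent. In the bromomethane, C1 bears three hydrogens and Br5. In the product, N8 is bonded to C1 and has a formal positive charge, and Br5 is a bromide anion. So N8-C1 forms and C1-Br5 breaks, both at the one carbon C1, in the same step. The drawing shows a halide displacement at carbon by the ring nitrogen of a pyridine-type ring.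

How long are the two bonds at the saddle point, and how close to a straight line do N8, C1 and Br5 stand there? What are the bond orders? Which partner gives up charge?

In what follows, the charges and the Wiberg bond orders stem from GFN2-xTB. The reactant side has C1-Br5 measuring 1.94 Å at the reactant end. The saddle point shows 1.86 Å for N8-C1 and 2.57 Å for C1-Br5 at the transition state, with an angle N8-C1-Br5 of 174° in the transition state. The product side has N8-C1 of length 1.49 Å at the path's product end. For the bonding between these atoms, the optimised structure shows an N8-C1 bond order of 0.52 in the transition state and a C1-Br5 bond order of 0.39. As for the electrons, the substrate has given up charge at the saddle point, and the bromomethane has taken up charge at the transition state.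

Now the height of the step. The source of the coordinates and energies is a neural network potential, OrbMol v2. As for the energy, the zero is the complex of both partners, in gas-phase free energy (298 K, 1 atm, low modes treated after Grimme), where nothing else is named. The calculation gives this displacement a barrier of 37.1 kcal/mol. A single initial conformer stands behind the barrier. The potential was built to copy ωB97M-V with def2-TZVPD.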